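Here is the step on our board: `CC(C)O[C:6]1=[C:3](C(F)(F)F)[C@H:2]2CC[C@@H:8]1[C:7]2=[O:9]>>CC(C)O[C:6]1=[CH:8]CC[CH:2]=[C:3]1C(F)(F)F.[C-:7]#[O+:9]`. Let us read off what sits where. C7 is a carbonyl carbon, double-bonded to O9, and its two other bonds go to C2 and C8. C2 and C8 each carry one hydrogen, and three bridges link them: C7 alone, the pair C3 and C6, and a pair of methylene carbons. C3 and C6 are joined by the drawn double bond. C3 carries the trifluoromethyl group and C6 carries the isopropoxy group. So C2 stands next to the carbon with the trifluoromethyl group, and C8 stands next to the carbon with the isopropoxy group. The two bonds to C7 therefore differ as drawn.

As drawn, from left to right, this step is a cheletropic loss of carbon monoxide from a cyclic ketone to a diene.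

Reading across the arrow, C2-C7 breaks and C8-C7 breaks, and C7 leaves with O9 as carbon monoxide. C3-C6 drops to a single bond. C2-C3 rises to a double bond, C6-C8 rises to a double bond, and C7-O9 rises to a triple bond. What stays behind is a ring of six carbons holding the two double bonds, with both groups still in place on C3 and C6.

For the numbers on this board, what follows is electronic energy at B3LYP-D3(BJ)/def2-SVP in the gas phase, with each barrier counted from the minimum at the reactant end of the path, wherever nothing else is named. For the bonds, the bond orders are of Wiberg's kind, in the IAO basis and the charges are IAO charges.

Three things are open for us. How far have the bond changes come at the transition state, how high is the climb to it, and where on the path does it lie? The transition state is reached at 47% of the stretch of the path in which the bonds change. There we look at the two bonds to C7, C2-C7 and C8-C7. The point at 47% of the stretch of the path in which the bonds change has an electronic energy at B3LYP-D3(BJ)/def2-SVP in the gas phase of 34.4 kcal/mol above the minimum at the reactant end of the path, with 2.07 Å for C2-C7 (bond order 0.42), 2.10 Å for C8-C7 (0.40).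

Now the height of that saddle point. The climb comes out as a 34.4 kcal/mol barrier at B3LYP-D3(BJ)/def2-SVP in the gas phase, in electronic energy, above the minimum at the reactant end of the path. Beside it stands a 38.1 kcal/mol barrier at ωB97M-V/def2-TZVP//B3LYP-D3(BJ)/def2-SVP in the gas phase, in electronic energy, above the minimum at the reactant end of the path.

And how far have the bond changes come at that transition state? Judged by how far the bond changes have come at the transition state, 56% on average (under 40% early, over 60% late), the transition state is central; the per cent of the stretch says where it lies on the way, which is another measure. Along the path the bonds change in one stage.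

We stay with C7 and its neighbours C2 and C8 and move on along the path. The point at 100% of the stretch of the path in which the bonds change has an electronic energy at B3LYP-D3(BJ)/def2-SVP in the gas phase of 17.3 kcal/mol above the minimum at the reactant end of the path, with 2.67 Å for C2-C7 (bond order 0.04), 2.66 Å for C8-C7 (0.06). The path goes on beyond the point at 100% of that stretch: the energy there is still 10.8 kcal/mol above the minimum at the product end of the path. The calculation gives a reaction energy of 6.5 kcal/mol at B3LYP-D3(BJ)/def2-SVP in the gas phase, in electronic energy, between the minima at the two ends of the path.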